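Two bonds change in the step as drawn, `OCc1ccc(cc1Cl)OC1CC[N:2](CC2CCNCC2)CC1.c1cc([CH2:7][Br:8])ccc1F>>OCc1ccc(O[C@H]2CC[N@+:2](CC3CCNCC3)([CH2:7]c3ccc(F)cc3)CC2)cc1Cl.[Br-:8]`: N2-C7 forms and C7-Br8 breaks. What happens here is a displacement of halide from an alkyl halide by a tertiary amine.

Now look at what sits around those atoms. The substrate holds two saturated six-membered rings, each with one nitrogen, joined through a methylene bridge. N2 is the ring nitrogen that carries three carbons: two ring carbons and that bridge. The other ring nitrogen carries a hydrogen, and the drawing leaves it untouched. The ring with N2 also bears an aryl ether, and the aryl ring of that ether has a chlorine and a hydroxymethyl group, neither of them changed in the drawing. The fluorobenzyl bromide offers C7, a methylene carbon bonded to Br8 and to a fluorinated benzene ring. In the product N2 has four carbons around it and a formal positive charge, and Br8 is a bromide ion.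

That leaves plain questions for a working chemist. How long are N2-C7 and C7-Br8 at the transition state, and how much bond is there in each? Which partner gives up charge? What is the barrier?

The optimised structure shows N2-C7 of length 1.99 Å and C7-Br8 at 2.58 Å at the transition state. For comparison, the intact carbon-bromine bond and the finished carbon-nitrogen bond show C7-Br8 at 1.96 Å at the reactant end and an N2-C7 distance of 1.53 Å at the path's end.

Lengths are one measure and bond orders are another. Charges and Wiberg bond orders are those of GFN2-xTB. The calculation puts an N2-C7 bond order of 0.36 in the transition structure and a C7-Br8 bond order of 0.45.

Next, the electrons: which partner hands charge to which? The substrate has given up charge at the transition state, and the fluorobenzyl bromide has taken up charge at the saddle point.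

Last comes the number I look for, the height of the barrier. Counting starts at the partners' complex, with gas-phase electronic energy, if nothing else is said. Behind both energies and geometries stands the neural network potential OrbMol v2. For this one displacement, the computation returns a 27.7 kcal/mol barrier. One initial conformer stands behind the barrier. The potential aims to copy ωB97M-V/def2-TZVPD.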